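`CC/[CH:1]=[CH:2]/[CH:4]=[CH2:6].CC(=O)/[CH:5]=[CH:3]/Cl`

I start with the groups. An ethyl group sits on C1, at one end of the diene, and C6 at the other end is a bare methylene end. On the other partner, an acetyl group sits on C5 and a chlorine sits on C3. The step as drawn is `CC/[CH:1]=[CH:2]/[CH:4]=[CH2:6].CC(=O)/[CH:5]=[CH:3]/Cl>>CC[C@H:1]1[CH:2]=[CH:4][CH2:6][C@@H:5](C(C)=O)[C@@H:3]1Cl`.

As drawn, from left to right, this step is a Diels-Alder reaction.

I read the bonds off the two sides. C6-C5 forms. C1-C3 forms. C4-C2 rises to a double bond. C6-C4 drops to a single bond. C2-C1 drops to a single bond. C5-C3 drops to a single bond. At the saddle point the reacting atoms form a ring of six atoms, and its shape is endo, with acetyl as the reference group, and s-cis.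

The saddle point and the minima on both sides were optimised at B3LYP-D3(BJ)/def2-SVP. Every other level is a single point on those geometries. How high is the barrier at the geometry's own level? What does each other level give? How far does each stand from the geometry's own level?

The setting, unless another is named: electronic energy, B3LYP-D3(BJ)/def2-SVP, the gas phase, with a barrier measured from the separated molecules.

I begin at home, where the calculation arrives at a barrier of 10.0 kcal/mol at B3LYP-D3(BJ)/def2-SVP in the gas phase, in electronic energy, above the separated molecules. With the dispersion term left out, the same basis set carries a barrier of 22.5 kcal/mol at B3LYP/def2-SVP//B3LYP-D3(BJ)/def2-SVP in the gas phase, in electronic energy, above the separated molecules. Two other basis sets come next. The first of them carries a barrier of 9.9 kcal/mol at B3LYP-D3(BJ)/6-31G(d)//B3LYP-D3(BJ)/def2-SVP in the gas phase, in electronic energy, above the separated molecules. The second carries a barrier of 14.2 kcal/mol at B3LYP-D3(BJ)/def2-TZVP//B3LYP-D3(BJ)/def2-SVP in the gas phase, in electronic energy, above the separated molecules. Two other functionals remain. One of them gives a barrier of 16.0 kcal/mol at M06-2X/def2-TZVP//B3LYP-D3(BJ)/def2-SVP in the gas phase, in electronic energy, above the separated molecules. The other gives a barrier of 11.9 kcal/mol at PBE0-D3(BJ)/def2-TZVP//B3LYP-D3(BJ)/def2-SVP in the gas phase, in electronic energy, above the separated molecules.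

Now the reaction energies, in the same order. Home comes with a reaction energy of -45.6 kcal/mol at B3LYP-D3(BJ)/def2-SVP in the gas phase, in electronic energy, between the separate, relaxed molecules of the two sides. The next level has a reaction energy of -34.3 kcal/mol at B3LYP/def2-SVP//B3LYP-D3(BJ)/def2-SVP in the gas phase, in electronic energy, between the separate, relaxed molecules of the two sides. The two other basis sets carry a reaction energy of -45.2 kcal/mol at B3LYP-D3(BJ)/6-31G(d)//B3LYP-D3(BJ)/def2-SVP in the gas phase, in electronic energy, between the separate, relaxed molecules of the two sides and a reaction energy of -37.6 kcal/mol at B3LYP-D3(BJ)/def2-TZVP//B3LYP-D3(BJ)/def2-SVP in the gas phase, in electronic energy, between the separate, relaxed molecules of the two sides. The remaining two levels give a reaction energy of -44.5 kcal/mol at M06-2X/def2-TZVP//B3LYP-D3(BJ)/def2-SVP in the gas phase, in electronic energy, between the separate, relaxed molecules of the two sides and a reaction energy of -48.1 kcal/mol at PBE0-D3(BJ)/def2-TZVP//B3LYP-D3(BJ)/def2-SVP in the gas phase, in electronic energy, between the separate, relaxed molecules of the two sides.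

Back to the barrier, and to the shifts. I take the dispersion term on its own. At B3LYP-D3(BJ)/def2-SVP, in electronic energy, the D3(BJ) dispersion term lowers the barrier, counted from the separated molecules, by 12.5 kcal/mol.

Now the basis sets. With B3LYP-D3(BJ)/def2-SVP as the reference, B3LYP-D3(BJ)/6-31G(d)//B3LYP-D3(BJ)/def2-SVP moves the barrier, counted from the separated molecules, by no more than 0.1 kcal/mol, in electronic energy in the gas phase: the two values count as about the same. With B3LYP-D3(BJ)/def2-SVP as the reference, B3LYP-D3(BJ)/def2-TZVP//B3LYP-D3(BJ)/def2-SVP gives a barrier, counted from the separated molecules, that is 4.2 kcal/mol higher, in electronic energy in the gas phase.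

That leaves the other two functionals. With B3LYP-D3(BJ)/def2-SVP as the reference, M06-2X/def2-TZVP//B3LYP-D3(BJ)/def2-SVP gives a barrier, counted from the separated molecules, that is 6.0 kcal/mol higher, in electronic energy in the gas phase. With B3LYP-D3(BJ)/def2-SVP as the reference, PBE0-D3(BJ)/def2-TZVP//B3LYP-D3(BJ)/def2-SVP gives a barrier, counted from the separated molecules, that is 1.9 kcal/mol higher, in electronic energy in the gas phase.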